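`Fc1cc(F)cc([C:2]#[N+:8][N-:7][CH:6]=[CH2:1])c1`

Bonds to make and break, with C2-C1 the one to make, in this step: `Fc1cc(F)cc([C:2]#[N+:8][N-:7][CH:6]=[CH2:1])c1>>Fc1cc(F)cc([C:2]2=[N:8][N:7]=[CH:6][CH2:1]2)c1`. The step drawn here, read from left to right, is a 1,5-electrocyclisation of an N-vinyl nitrile imine.

The reactant is an open chain, neutral overall, that carries two formal charges. C2 has no hydrogen and bears the aryl group, a phenyl ring with a fluorine on each of the two positions meta to C2. C2 is triply bonded to N8, which bears the formal plus charge. N8 is singly bonded to N7, which bears the formal minus charge. N7 is singly bonded to C6, and C6 bears one hydrogen. C6 is doubly bonded to C1, the methylene end of the vinyl group, with two hydrogens. The chain therefore runs C2, N8, N7, C6, C1, with C2 and C1 as its two ends. Neither nitrogen carries a hydrogen or any group outside the chain.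

Now the changes. Between the two ends, C2-C1 forms. C2-N8 is a triple bond in the reactant and a double bond in the product. N7-C6 rises to a double bond. C6-C1 drops to a single bond. N7-N8 is drawn single on both sides. Nothing breaks, and the atoms of the chain all stay linked.

New in the product is a five-membered ring, closed by that one bond, with no formal charges left. C2 now bears the aryl group, N8 and C1. C1 is a methylene group of the ring, C6 bears its one hydrogen, and both nitrogens are ring atoms with no hydrogen.

In this class one molecule passes through the saddle point; level, geometries and harmonic frequencies: B3LYP-D3(BJ)/def2-SVP, gas phase; both barriers count from the reactant at its lowest located minimum. Added here is the change in zero-point energy, the energy that a molecule's vibrations keep even at absolute zero. 17.9 kcal/mol in electronic energy, 17.3 kcal/mol with zero-point energy: a correction of -0.6 kcal/mol. Four in five of 99 counted reactions of the class show a correction from -0.8 kcal/mol to -0.5 kcal/mol, median -0.7 kcal/mol. Among these reactions a correction of -0.7 kcal/mol brought the electronic barrier to the one with zero-point energy, within a margin of 0.2 kcal/mol, in at least four cases in five. For this reaction the median correction gives 17.2 kcal/mol, the computed barrier 17.3 kcal/mol: a gap of 0.1 kcal/mol, inside the margin.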